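What is the barrier of the step `[H]/N=[C:7](\[CH:8]=[CH:3]/C)[N:9](C)O>>[H]/N=[C:7]1\[CH-:8][C@@H:3](C)[N@@+:9]1(C)O` in two kinds of calculation, where does this step stand among its class, and what allowance does that give for a next step? A carbon-nitrogen bond forms and a carbon-carbon double bond becomes a single bond: this pattern the step shares with the other members of its class, steps that start from one molecule, all from a public data set, all recomputed alike. The sorting looks at the changing bonds and at which of them share an atom, at nothing beyond in the molecule; the members hold up to 10 non-hydrogen atoms.

N9-C3 is the bond to be made, and C8-C3 drops to a single bond; the drawing shows no bond that breaks. The reactant is one open-chain molecule built around C7, which carries three neighbours: an imine nitrogen that bears one hydrogen, the amine nitrogen N9, and C8. N9 bears a methyl group and a hydroxy group, and it has no formal charge. C8 bears one hydrogen and is joined by its double bond to C3. C3 bears one hydrogen and a methyl group, and it stands at the far end of the chain from C7. The new bond joins this chain end to N9, and the product holds a ring of four atoms: C7, C8, C3 and N9. N9 now has four bonds, to C7, C3, its methyl group and its hydroxy group, and it carries a formal positive charge. C8 keeps its one hydrogen and carries a formal negative charge. C3 has become a saturated stereocentre, and N9 is a stereocentre as well.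

Gas phase, electronic energies, barriers from the minimum at the reactant end of the path; the geometries come from B3LYP-D3(BJ)/def2-SVP. The barrier of this step: 54.4 kcal/mol at M06-2X/def2-TZVP; 53.2 kcal/mol at ωB97M-V/def2-TZVP; the move, -1.2 kcal/mol. That move has a median of -1.2 kcal/mol in its class (96 steps computed alike) and runs from -2.0 kcal/mol to 0.0 kcal/mol in eight of ten: this step lies inside that span. Take the barrier at M06-2X/def2-TZVP of a next step computed alike and add the median of its class; the barrier at ωB97M-V/def2-TZVP should lie within 1.2 kcal/mol of that: of the steps counted, eight of ten or more bear that out. If nothing is added, this step's barrier at M06-2X/def2-TZVP is 1.2 kcal/mol off the one at ωB97M-V/def2-TZVP; adding the median gives 53.2 kcal/mol and leaves 0.0 kcal/mol: within the allowance. This step is one of the 96 steps counted.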